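`C=CC[N+:6](=[CH2:4])[O-:8].FC(F)(F)C(F)(F)[CH:9]=[CH2:3]>>C=CC[N:6]1[CH2:4][CH2:3][C@H:9](C(F)(F)C(F)(F)F)[O:8]1`

`C=CC[N+:6](=[CH2:4])[O-:8].C1CC1[CH:9]=[CH2:3]>>C=CC[N:6]1[CH2:4][CH2:3][C@H:9](C2CC2)[O:8]1`

Read from left to right, both reactions drawn here are of one class: each is a 1,3-dipolar cycloaddition of a nitrone to an alkene.

What stays the same in the pentafluoroethyl member and the cyclopropyl member is the nitrone, `C=CC[N+:6](=[CH2:4])[O-:8]`. Its N6 bears a formal positive charge and an allyl group, C4 is a methylene end double-bonded to N6, and O8, with a formal negative charge, is joined to N6 by a single bond. The partner in each reaction is an alkene with one substituent: `FC(F)(F)C(F)(F)[CH:9]=[CH2:3]` in the pentafluoroethyl member and `C1CC1[CH:9]=[CH2:3]` in the cyclopropyl member. C3 is its methylene end, and C9 is the alkene carbon with one hydrogen and the group.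

In both members two bonds form, C4-C3 and O8-C9, while C4-N6 and C3-C9 each drop to a single bond. The double bond of the allyl group is drawn unchanged.

The one group that is changed stands directly on C9, an atom that acquires a new bond. In the pentafluoroethyl member it is a two-carbon chain bearing five fluorines; in the cyclopropyl member it is a three-membered carbon ring, joined to C9 through one ring carbon. C3 carries no group.

The products are `C=CC[N:6]1[CH2:4][CH2:3][C@H:9](C(F)(F)C(F)(F)F)[O:8]1` and `C=CC[N:6]1[CH2:4][CH2:3][C@H:9](C2CC2)[O:8]1`. Each contains a saturated five-membered ring of N6, C4, C3, C9 and O8, with the allyl group on N6 and the changed group on C9, and the formal charges of the nitrone are gone.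

Two barriers that lie 1.0 kcal/mol or less apart count as too close to call; the numbers compared are barriers at B3LYP-D3(BJ)/def2-SVP in the gas phase; no structure is optimised anew for the other kind of energy: geometries and harmonic frequencies are those of B3LYP-D3(BJ)/def2-SVP; both members' barriers are counted from the separated molecules; the free energies are for 298.15 K, each molecule taken as an ideal gas at 1 atm; from two separated molecules a barrier in free energy also counts the free motion that is lost when the two move as one at the saddle point, which the electronic energy leaves out.

The barriers in electronic energy are 3.7 kcal/mol for the pentafluoroethyl member and 6.4 kcal/mol for the cyclopropyl member: the pentafluoroethyl member has the lower barrier, by 2.7 kcal/mol.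

In free energy the calculation gives 18.2 kcal/mol for the pentafluoroethyl member and 20.2 kcal/mol for the cyclopropyl member: the pentafluoroethyl member has the lower barrier, by 2.0 kcal/mol.

The pentafluoroethyl member's barrier moves by +14.5 kcal/mol from electronic energy to free energy, the cyclopropyl member's by +13.8 kcal/mol; the gap between the two, counted as the cyclopropyl member's barrier less the pentafluoroethyl member's, changes from +2.7 kcal/mol to +2.0 kcal/mol, by 0.7 kcal/mol.

Over 211 counted pairs, made of 286 reactions of this class, by size, the median move is 14.6 kcal/mol for a barrier and 0.5 kcal/mol for a gap, and eight gaps of ten move by 0.8 kcal/mol or less; of the 136 pairs whose gap is called in electronic energy, the order in free energy is the same in 116, the reverse in none and too close to call in 20; this pair is among those counted.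

Where a further pair of the class comes in, the gap in free energy is usually found within 0.8 kcal/mol of the gap in electronic energy; a barrier by itself moves by 14.6 kcal/mol in the median, at least twice as far as a gap (0.5 kcal/mol); what is counted is what the change of the kind of energy does to a pair's gap, not the error of the harmonic treatment.

The gap of this pair moves by 0.7 kcal/mol, which lies within the 0.8 kcal/mol that covers eight cases of ten; and the order stands: the lower barrier is the pentafluoroethyl member's in electronic energy and in free energy.

How often such an estimate holds was counted on some computed cases of the class; for further cases it may hold less often.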